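`C/[N:4]=[N+:2](\C)[N-:8]C.C/[CH:7]=[CH:6]\C>>C[N:4]1[N:2](C)[N:8](C)[C@H:6](C)[C@@H:7]1C`

`CC(=O)[N-:8]/[N+:2](C)=[N:4]/C.C/[CH:7]=[CH:6]\C>>CC(=O)[N:8]1[N:2](C)[N:4](C)[C@@H:7](C)[C@H:6]1C`

As drawn, from left to right, either reaction is a 1,3-dipolar cycloaddition of an azimine to an alkene.

The single change between the two structures is the group on N8: the methyl member carries a methyl group on that nitrogen, and the acetyl member carries an acetyl group, bound through its carbonyl carbon. N8 is itself a reacting atom, one that gains a bond, and the changed group sits directly on it. Nothing else differs. Each azimine is a chain of three nitrogens, N4, N2 and N8, with a formal positive charge on the middle atom N2 and a formal negative charge on N8. N4 and N2 each bear a methyl group, and N4-N2 is drawn as a double bond. The alkene partner has a double bond between C7 and C6, with one methyl group on each carbon, the two methyl groups cis. In both members two bonds form, N4-C7 and N8-C6. No bond breaks as drawn: N4-N2 drops to a single bond, and C7-C6 drops to a single bond. Each product is a saturated ring of five atoms, N4, N2, N8, C6 and C7, free of formal charges, with methyl groups on N4, N2, C6 and C7 and the varied group still on N8.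

The level and the medium stay the same throughout: B3LYP-D3(BJ)/def2-SVP, in the gas phase; no lower barrier is named where the two lie within 1.0 kcal/mol; either member's barrier starts from the separated molecules; the geometries come from B3LYP-D3(BJ)/def2-SVP for both kinds of energy, the harmonic frequencies from the same level; 298.15 K and 1 atm, ideal gas, are the conditions of the free energies; two freely moving molecules have become one body at the saddle point, which trades translation and rotation for vibration, and the free energy counts this trade where the electronic energy does not. Each member's transition state is the endo one; the exo paths are not compared here. In electronic energy the calculation gives 23.6 kcal/mol for the methyl member and 8.2 kcal/mol for the acetyl member; the gap is 15.4 kcal/mol, and the lower barrier is the acetyl member's. For the methyl member the barrier in free energy is 37.6 kcal/mol, for the acetyl member it is 23.7 kcal/mol: the two lie 13.9 kcal/mol apart, and the acetyl member has the lower barrier. The change from electronic energy to free energy moves the methyl member's barrier by +14.0 kcal/mol and the acetyl member's by +15.5 kcal/mol; the gap, the acetyl member's barrier less the methyl member's, goes from -15.4 kcal/mol to -13.9 kcal/mol: a move of 1.5 kcal/mol. Taking the counted pairs of the class together, 192 pairs of 165 reactions, the same change of the kind of energy moves a barrier by 15.6 kcal/mol in the median and a pair's gap by 0.5 kcal/mol, sizes without sign; eight of ten gaps move by 0.9 kcal/mol or less; the order that is called in electronic energy, in 120 pairs, stands in free energy in 101, is turned round in none and is too close to call in 19; this pair is among those counted. When a further pair of the class is taken up, the gap in electronic energy stands for the gap in free energy, give or take 0.9 kcal/mol in eight cases of ten; a single barrier is another matter: its median move, 15.6 kcal/mol, is at least twice the gap's, 0.5 kcal/mol; none of these numbers says how accurate the harmonic treatment is. This pair's gap moves by 1.5 kcal/mol, beyond the allowance of 0.9 kcal/mol; the acetyl member has the lower barrier in electronic energy and in free energy alike: the order holds.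

How often such an estimate holds was counted on some computed cases of the class; for further cases it may hold less often.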